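`C/[C:5](CC#N)=[S+:1]\[O-:7].c1coc([C:8]#[CH:9])n1>>C[C@:5]1(CC#N)[S:1][O:7][C:8](c2ncco2)=[CH:9]1`

`C/[C:5](CC#N)=[S+:1]\[O-:7].FC(F)(F)[C:8]#[CH:9]>>C[C@@:5]1(CC#N)[S:1][O:7][C:8](C(F)(F)F)=[CH:9]1`

The two reactions shown share their class: either one, taken from left to right as drawn, is a 1,3-dipolar cycloaddition of a sulfine (a thiocarbonyl oxide) to an alkyne.

Same in both, on the left: the sulfine, with C5 doubly bonded to S1, O7 on S1, a formal plus on S1, a formal minus on O7, and a methyl and a cyanomethyl group on C5. Its partner in both is a terminal alkyne, with a triple bond between C8 and C9 and the hydrogen on C9. On the right of each reaction stands one molecule, a five-membered ring running C5, S1, O7, C8, C9 and back to C5, with no formal charges left. Two bonds form: C5-C9 and O7-C8. C5-S1 drops to a single bond, and C8-C9 goes from triple to double. No pair of atoms bonded on the left ends up apart on the right. The one thing changed is the group on C8: the oxazol-2-yl member has an oxazole ring there, joined through its carbon between oxygen and nitrogen; the trifluoromethyl member has a carbon bearing three fluorines. On each side that group sits directly on an atom whose bonds change: on the left on the alkyne carbon C8, on the right on C8 as a ring carbon, bonded to O7 and doubly bonded to C9.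

Neither the kind of energy nor the level changes: each number is an electronic reaction energy at B3LYP-D3(BJ)/def2-SVP; which member has the lower, that is the more negative, reaction energy is said only for differences above 1.0 kcal/mol; reactants and products keep their gas-phase structures, and the solvent model is applied to these in a single-point calculation; both reaction energies are defined alike: the difference between the separate, relaxed molecules of the two sides, with the left-hand side subtracted. The oxazol-2-yl member's reaction energy in the gas phase amounts to -63.2 kcal/mol, the trifluoromethyl member's to -65.0 kcal/mol; the two differ by 1.8 kcal/mol, with the trifluoromethyl member the lower. The reaction energies in a conductor-like polarizable continuum model of acetonitrile are -58.5 kcal/mol (the oxazol-2-yl member) and -61.1 kcal/mol (the trifluoromethyl member); the trifluoromethyl member's reaction energy is the lower of the two, by 2.6 kcal/mol. On paper, the trifluoromethyl member's reaction forwards and the oxazol-2-yl member's backwards add up to an exchange, whose energy is the trifluoromethyl member's reaction energy less the oxazol-2-yl member's. The oxazol-2-yl member's reaction energy shifts by +4.7 kcal/mol between the gas phase and the conductor-like model of acetonitrile; the trifluoromethyl member's shifts by +3.9 kcal/mol; the difference between the two changes by 0.8 kcal/mol, from -1.8 kcal/mol to -2.6 kcal/mol. For 566 pairs from 461 reactions of the class, the median sizes are 4.7 kcal/mol for the shift of a reaction energy and 0.5 kcal/mol for the change of a difference; in eight pairs out of ten the change stays at 1.0 kcal/mol or less; ranking is possible in the gas phase for 435 pairs: in the conductor-like model of acetonitrile the ranking comes out the same in 411, opposite in 1, too close to call in 23; this pair is part of that count. For a pair of the class that was not counted, no correction is applied: the difference in the gas phase is taken over in the conductor-like model of acetonitrile, and eight times out of ten that misses by 1.0 kcal/mol or less; the lower member stays the lower in 411 of 435 pairs that can be ranked; single reaction energies are shifted at least twice as much, 4.7 kcal/mol against 0.5 kcal/mol in the median; what is measured is the change of medium, not the error of the continuum model. This pair's own difference changes by 0.8 kcal/mol between the two settings, within the rule's 1.0 kcal/mol; and the trifluoromethyl member keeps the lower reaction energy from the gas phase to the conductor-like model of acetonitrile.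

How often such an estimate holds was counted on some computed cases of the class; for further cases it may hold less often.

A basis as small as def2-SVP describes oxidised sulfur poorly. B3LYP-D3(BJ)/def2-SVP puts the gas-phase reaction energies too low: on the same geometries ωB97M-V/def2-TZVP gives -52.9 kcal/mol for the oxazol-2-yl member and -54.3 kcal/mol for the trifluoromethyl member.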